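`CCC[C:6]#[N+:9][CH-:1][C:8]1=[C:5]([CH3:2])CCC1>>CCC/[CH:6]=[N:9]/[CH:1]=[C:8]1/CCC[C:5]1=[CH2:2]`

`CC[C:6]#[N+:9][CH-:1][C:8]1=[C:5]([CH3:2])CCC1>>CC/[CH:6]=[N:9]/[CH:1]=[C:8]1/CCC[C:5]1=[CH2:2]`

The two reactions drawn here belong to one class: read from left to right, each is a [1,6] shift of hydrogen from a methyl group, cis to the dipole on the far carbon of the vinyl group, to the nitrile carbon of a C-vinyl nitrile ylide, giving a 2-azatriene.

The propyl member and the ethyl member share one reacting skeleton. In each reactant, a five-membered carbon ring holds a double bond between C5 and C8. C5 carries the methyl carbon C2, which bears H2. C8 carries C1, a carbon drawn with one hydrogen and a formal negative charge. C1 is bonded to N9, which has a formal positive charge and a triple bond to C6. In both reactions H2-C2 breaks and H2-C6 forms. The bonds between these atoms are redrawn as well: C2-C5 rises to a double bond, C5-C8 drops to a single bond, and C8-C1 rises to a double bond. The carbon-nitrogen triple bond of the ylide becomes a double bond. The one group that differs is the group on C6: a propyl group in the propyl member and an ethyl group in the ethyl member. It sits directly on a reacting atom, the carbon that receives H2. Each product is neutral and keeps the five-membered ring, which now bears two exocyclic double bonds. N9 joins C1 to C6, and C6 holds the former H2 and the varied group.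

The barriers are given in electronic energy, in the gas phase; one set of geometries, from B3LYP-D3(BJ)/def2-SVP, serves both levels; which barrier is the lower is said only for gaps over 1.0 kcal/mol; for either member a barrier is the height above the reactant at its lowest located minimum. The barriers at B3LYP-D3(BJ)/def2-SVP are 14.1 kcal/mol for the propyl member and 15.1 kcal/mol for the ethyl member, a gap of 1.0 kcal/mol: too close to call. The propyl member's barrier stands at 15.8 kcal/mol and the ethyl member's at 17.0 kcal/mol at B3LYP-D3(BJ)/def2-TZVP, a gap of 1.2 kcal/mol with the propyl member as the lower. The propyl member's barrier moves by +1.7 kcal/mol from B3LYP-D3(BJ)/def2-SVP to B3LYP-D3(BJ)/def2-TZVP, the ethyl member's by +1.9 kcal/mol; with its sign, as the ethyl member's barrier less the propyl member's, the gap reads +1.0 kcal/mol and then +1.2 kcal/mol: a move of 0.2 kcal/mol. Across 123 counted pairs of 113 reactions in this class, the same change of level moves a barrier by 1.3 kcal/mol in the median and a pair's gap by 0.3 kcal/mol, sizes without sign; eight of ten gaps move by 0.6 kcal/mol or less; of the 40 pairs with a called gap at B3LYP-D3(BJ)/def2-SVP the order is the same at B3LYP-D3(BJ)/def2-TZVP for 31, the other way round for none and too close to call for 9; this pair is one of those counted. For a further pair of this class, what the gap is at B3LYP-D3(BJ)/def2-SVP serves as the estimate at B3LYP-D3(BJ)/def2-TZVP, and eight of ten stay within 0.6 kcal/mol of that; the barriers themselves move at least twice as far: 1.3 kcal/mol in the median against 0.3 kcal/mol; these numbers leave aside how near either level comes to the truth. The gap of this pair moves by 0.2 kcal/mol, which lies within the 0.6 kcal/mol that covers eight cases of ten; the order of the two is too close to call at B3LYP-D3(BJ)/def2-SVP and called at B3LYP-D3(BJ)/def2-TZVP, with the propyl member the lower.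

How often such an estimate holds was counted on some computed cases of the class; for further cases it may hold less often.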